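`C[N:6]1[C:9](=[O:4])[C:8](=O)[C:2](Cl)=[C:7]1c1c(F)c(F)c(F)c(F)c1F>>C/[N:6]=[C:7](\c1c(F)c(F)c(F)c(F)c1F)[C:2](Cl)=[C:8]=O.[C-:9]#[O+:4]`

`C[Si](C)(C)[C:7]1=[C:2](Cl)[C:8](=O)[C:9](=[O:4])[N:6]1C>>C[Si](C)(C)/[C:7](=[N:6]\C)[C:2](Cl)=[C:8]=O.[C-:9]#[O+:4]`

The two reactions shown share their class: either one, taken from left to right as drawn, is a loss of carbon monoxide from a pyrrole-2,3-dione to an imidoylketene.

Single change: C7 bears a pentafluorophenyl group in the pentafluorophenyl member and a trimethylsilyl group in the trimethylsilyl member. Left-hand side, each member: one molecule, a five-membered ring. Going round it: N6 with its methyl group, C9 with O4, C8 with its own oxygen, C2 with chlorine, then C7, double-bonded to C2. Right-hand side, each member: two molecules, an open chain and carbon monoxide. The carbon monoxide is C9 and O4. The chain is the rest, with N6, C7, C2 and C8 in a row. For both members, N6-C9 and C9-C8 break, so the ring is open. No pair of atoms is bonded on the right that was unbonded on the left. Between atoms that stay bonded, N6-C7 rises to a double bond, C8-C2 rises to a double bond, and C2-C7 drops to a single bond. C9-O4, double on the left, is triple on the right. Where the changed group sits: on C7 on both sides, so directly on an atom whose bonds change. That atom is also next to N6, which loses its bond to C9.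

Neither the kind of energy nor the medium changes: each number is an electronic reaction energy in the gas phase; one definition serves both members: right-hand side less left-hand side, taken between the separate, relaxed molecules of the two sides; at neither level is a structure relaxed again: reactants and products stand as optimised at B3LYP-D3(BJ)/def2-SVP; lower means more negative or less positive, and a lower member is named only where the two differ by more than 1.0 kcal/mol. At M06-2X/def2-TZVP, 33.8 kcal/mol is computed as the reaction energy of the pentafluorophenyl member, 41.3 kcal/mol as that of the trimethylsilyl member; the pentafluorophenyl member's reaction energy is the lower of the two, by 7.5 kcal/mol. At ωB97M-V/def2-TZVP the pentafluorophenyl member shows a reaction energy of 33.5 kcal/mol, the trimethylsilyl member one of 41.0 kcal/mol: a difference of 7.5 kcal/mol, and the pentafluorophenyl member lies lower. The difference, the trimethylsilyl member's reaction energy less the pentafluorophenyl member's, is what a formal exchange would cost or give: the trimethylsilyl member's reaction forwards together with the pentafluorophenyl member's backwards. As the level changes, the pentafluorophenyl member's reaction energy shifts by -0.3 kcal/mol, the trimethylsilyl member's by -0.3 kcal/mol; the difference is +7.5 kcal/mol both times: unchanged to the tenth. In this class, where 252 pairs of 158 reactions are counted, by size, reaction energies shift by 0.3 kcal/mol in the median and differences change by 0.3 kcal/mol; eight in ten differences change by no more than 0.6 kcal/mol; ranking is possible at M06-2X/def2-TZVP for 190 pairs: at ωB97M-V/def2-TZVP the ranking comes out the same in 181, opposite in none, too close to call in 9; the pairs counted for the class include this pair. In the case of one more pair from this class, the difference at ωB97M-V/def2-TZVP can be put equal to the one at M06-2X/def2-TZVP, a rule that is off by 0.6 kcal/mol or less eight times out of ten; in 181 of the 190 ranked pairs the lower member stays the same; here the difference is no steadier than a single reaction energy, whose median shift is 0.3 kcal/mol against 0.3 kcal/mol; the counts compare one setting with the other and give no verdict on either level. The rule holds exactly here: the difference is the same to the tenth at both settings; the ranking is the same both times: the pentafluorophenyl member lies lower at M06-2X/def2-TZVP and at ωB97M-V/def2-TZVP.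

How often such an estimate holds was counted on some computed cases of the class; for further cases it may hold less often.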